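Question: for the step `C[C:1](C)=[C:6](N)/[C:7](C)=[CH:8]\N>>C[C:1]1(C)[C@:6]2(N)[C@@H:8](N)[C@@:7]21C`, what has to be made and broken, and what do two kinds of calculation say of its barrier?

The class of this step gathers steps that start from one molecule, drawn from a public data set and recomputed alike, in each of which, as here, two carbon-carbon bonds form and two carbon-carbon double bonds become single bonds. Of a structure only the changing bonds, and which of them have an atom in common, decide on membership; 9 non-hydrogen atoms is the largest member's size.

C6-C8 and C7-C1 are the two bonds to make, and C6-C1 and C7-C8, the two double bonds of the reactant, each drop to a single bond. The reactant is an open-chain conjugated diene whose four chain carbons run C1, C6, C7, C8, with a single bond between the inner atoms C6 and C7. C1, at one end, carries two methyl groups. C6 carries an amino group and C7 a methyl group. C8, at the other end, carries a hydrogen and an amino group, and that amino group is drawn cis to C6 across the C7-C8 double bond. Each new bond joins an end of the chain to the inner atom further from it: C8 to C6, and C1 to C7. At the saddle point the reacting atoms form a ring of four atoms, running C1, C6, C8, C7. New in the product are two three-membered carbon rings, one of C1, C6 and C7, the other of C6, C7 and C8, sharing the edge between C6 and C7. C6 and C7 now each bear three ring bonds, with the amino group on C6 and the methyl group on C7, while C1 and C8 each bear two.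

Gas phase, electronic energies, barriers from the minimum at the reactant end of the path; the geometries come from B3LYP-D3(BJ)/def2-SVP. At B3LYP-D3(BJ)/def2-SVP this step's barrier is 73.2 kcal/mol, at ωB97M-V/def2-TZVP 73.9 kcal/mol: a move by +0.7 kcal/mol. For that change the class's median is +0.1 kcal/mol over 53 steps computed alike; eight of ten lie between -5.1 kcal/mol and +2.6 kcal/mol; this step lies inside that span. The class's median move is small, +0.1 kcal/mol, so it is the allowance that counts; the barrier at ωB97M-V/def2-TZVP of a next step computed alike is estimated by its barrier at B3LYP-D3(BJ)/def2-SVP with the class's median added, give or take 5.2 kcal/mol: it held in eight of ten or more of these steps. Two distances for this step: 0.7 kcal/mol between its barriers at B3LYP-D3(BJ)/def2-SVP and at ωB97M-V/def2-TZVP as they stand, 0.6 kcal/mol once the median is added (73.3 kcal/mol): the latter is within the allowance. The 53 steps counted include this step.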